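Look at the reaction on the board: `C/[N+:5]([CH2-:2])=[CH:1]\C#N.C1CC1[C:8]#[CH:6]>>C[N:5]1[CH2:2][C:8](C2CC2)=[CH:6][C@@H:1]1C#N`. Which bonds have to be made, and which broken? Two bonds form, C1-C6 and C2-C8, and none breaks outright. C6-C8 drops to a double bond.

Now read the left-hand partner, `[CH2-:2]/[N+:5](C)=[CH:1]/C#N`. Its reacting chain runs C2, N5, C1: three atoms in a row. C2 is a methylene end with a formal negative charge. N5 carries a formal positive charge and a methyl group. C1 bears one hydrogen and the cyano group, and a double bond joins it to N5. What does the other partner bring? The alkyne `[CH:6]#[C:8]C1CC1` has a hydrogen on C6 and the cyclopropyl group on C8.

Which end meets which? The labels tell you: the methylene end C2 meets C8, the carbon with the cyclopropyl group, and C1, the carbon with the cyano group, meets C6, the carbon with the hydrogen. Each new bond joins a carbon of one partner to a carbon of the other.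

What comes out? Count round the ring of `C[N:5]1[CH2:2][C:8](C2CC2)=[CH:6][C@@H:1]1C#N`: N5, C2, C8, C6, C1 and back to N5, a five-membered ring. Its double bond lies between C6 and C8. N5 ends up with three single bonds, to its methyl carbon, to C2 and to C1, and the formal charges of the left-hand partner are gone. C1 is a stereocentre in the product as drawn.

What about the groups? The cyano group stays on C1, the cyclopropyl group stays on C8, and the three-membered ring stays closed. And the hydrogens? C2 keeps two, C1 and C6 keep one each, and C8 has none. No atom is lost: the product holds every atom of both partners.

One saddle point separates the complex of the two partners from this ring. How high is it?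

Each number in a solvent rests on single points at the gas-phase geometries, in electronic energy at B3LYP-D3(BJ)/def2-SVP, and is set against the gas phase; the barrier is counted from the complex of the two partners; up to 0.5 kcal/mol counts as about the same. The calculation finds a barrier of 7.4 kcal/mol in the gas phase for this step. For acetonitrile, the conductor-like model raises the barrier by 1.6 kcal/mol; SMD raises it by 1.6 kcal/mol. For toluene, the conductor-like model raises the barrier by 0.8 kcal/mol; SMD raises it by 0.6 kcal/mol. Acetonitrile leaves the barrier 0.8 kcal/mol above where toluene leaves it, both in the conductor-like model. Charges are IAO charges. The labelled atoms are C1, C2 and N5 of the left-hand partner and C6 and C8 of the alkyne; at them C1-C6 and C2-C8 form and C6-C8 drops to a double bond. At the transition state the labelled atoms bear 0.13 e less charge, signs aside, than at the reactant end of the path. Of every 100 steps computed alike whose labelled atoms bear over 0.10 e less charge, signs aside, at the transition state, acetonitrile in the conductor-like model lowers the barrier in 31, leaves it about the same in 37 and raises it in 32: this step is one of the 32 with the higher barrier; in SMD acetonitrile raises this step's barrier.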